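Which bonds, named by their atom labels, have to be made and which have to change in `COC(=O)C[N+:4](=[CH2:5])[O-:3].O=C1OC[CH:7]=[CH:9]1>>COC(=O)C[N:4]1[CH2:5][C@H:9]2C(=O)OC[C@H:7]2[O:3]1`?

The step drawn here, read from left to right, is a 1,3-dipolar cycloaddition of a nitrone to an alkene.

Two bonds form: C5-C9 and O3-C7. C5-N4 drops to a single bond, and C9-C7 drops to a single bond. N4-O3 is drawn as a single bond on both sides.

What does the nitrone carry at its reacting atoms? N4 bears the formal positive charge and O3, a terminal oxygen, the formal negative charge. C5 is a methylene end, double-bonded to N4. The third substituent on N4 is a methylene group that leads on to a methyl ester group.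

What is the alkene? It is a five-membered unsaturated lactone, and C7 and C9 are the two ring carbons of its double bond, each with one hydrogen. C9 is bonded to the lactone carbonyl carbon. C7 is bonded to the ring methylene, which leads on to the ring oxygen.

Which end meets which? The methylene end C5 meets C9, the alkene carbon beside the carbonyl group, and O3 meets C7, the alkene carbon beside the ring methylene.

What shape has the saddle point? The transition state is endo, and at it N4, C5, C9, C7 and O3 form a ring of five atoms.

What is new in the product? A new five-membered ring runs through N4, O3, C7, C9 and C5, and it shares C9-C7 with the lactone. N4 is neutral, with single bonds to O3, C5 and the side-chain methylene. C7 and C9 are drawn as stereocentres, each with its one hydrogen.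

The geometries come from B3LYP-D3(BJ)/def2-SVP; the barriers, electronic energies in the gas phase, count from the complex of the two partners. Counted from the separated molecules this step's barrier at B3LYP-D3(BJ)/def2-SVP is 0.0 kcal/mol: the two first bind to a complex 13.2 kcal/mol below them, and it is from that complex that the climb to the saddle point starts; so the barriers here count from it. The depth of the complex is no sharp number here: in a double-zeta basis close partners borrow each other's basis functions, and that lowers both the complex and the transition state by a few kcal/mol against the separated molecules.

13.2 kcal/mol at B3LYP-D3(BJ)/def2-SVP, 16.6 kcal/mol at B3LYP-D3(BJ)/def2-TZVP: this step's barrier moves by +3.4 kcal/mol between the two. Of its class 386 steps are computed alike: for them that move has a median of +2.5 kcal/mol, and eight of ten lie between +1.7 kcal/mol and +3.1 kcal/mol: this step lies over the upper end of that span. In eight of ten or more of these steps the class's median, added to the barrier at B3LYP-D3(BJ)/def2-SVP, gave the barrier at B3LYP-D3(BJ)/def2-TZVP to within 0.8 kcal/mol: on a next step of the class computed alike allow for that much. For this step the sum is 15.7 kcal/mol and the barrier at B3LYP-D3(BJ)/def2-TZVP 16.6 kcal/mol: 0.9 kcal/mol apart, outside the allowance; with nothing added the two barriers lie 3.4 kcal/mol apart; this step is one of the 386 steps counted.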